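Start with what hangs on the ring of `C[n:8]1[n:4][n:2][c:3](-c2ccccc2-c2cc(F)cc(F)c2)[n:5]1`. This is a five-membered ring of four nitrogens and one carbon. A methyl group sits on N8. A biaryl group sits on C3, and the outer ring of that biaryl carries two fluorines. N5 lies between the two substituted atoms, bonded to both C3 and N8. On the other side of the ring N4 and N2 stand next to each other, with N4 joined to N8 and N2 joined to C3. The step as drawn is `C[n:8]1[n:4][n:2][c:3](-c2ccccc2-c2cc(F)cc(F)c2)[n:5]1>>C[N-:8][N+:5]#[C:3]c1ccccc1-c1cc(F)cc(F)c1.[N:4]#[N:2]`.

The step drawn here, read from left to right, is a loss of dinitrogen from a 2,5-disubstituted tetrazole to a nitrile imine.

Two bonds break, C3-N2 and N8-N4. N4 and N2 leave as one molecule of dinitrogen, and the methyl and biaryl groups stay with the other three ring atoms.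

From the structures one would expect a single stage. The forecaster reasoned that N8-N4 should be the weaker bond as a nitrogen-nitrogen single bond. It expected N8-N4 to go ahead of C3-N2. The forecaster thought that the aryl group on C3 would help C3-N2 only late. The forecaster judged that the driving force would be small, so the transition state should sit midway between the two ends. The forecaster expected the barrier to reflect the cost of opening the ring and the energy of the nitrile imine. It thought the biaryl group would lend some help to the forming nitrile imine.

What follows is electronic energy at B3LYP-D3(BJ)/def2-SVP in the gas phase wherever nothing else is named, with each barrier counted from the minimum at the reactant end of the path. The bond orders are of Wiberg's kind, in the IAO basis and the charges are IAO charges.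

The bonds to watch are C3-N2 and N8-N4. In the calculation, at 2% of the stretch of the path in which the bonds change the electronic energy at B3LYP-D3(BJ)/def2-SVP in the gas phase is 9.6 kcal/mol above the minimum at the reactant end of the path, with C3-N2 at 1.38 Å (bond order 1.27), N8-N4 at 1.44 Å (1.17).

Do the two bonds go together or one after the other? The blind forecast that N8-N4 would change before C3-N2 along the path has the numbers leaning in its favour: they put N8-N4 ahead at the transition state, though not by enough on every measure for a firm call.

Where does the transition state lie? The transition state lies at 55% of the stretch of the path in which the bonds change. At that spot, at 55% of the stretch of the path in which the bonds change the electronic energy at B3LYP-D3(BJ)/def2-SVP in the gas phase is 42.1 kcal/mol above the minimum at the reactant end of the path, with C3-N2 at 1.80 Å (bond order 0.53), N8-N4 at 2.14 Å (0.34). Regarding its position, the blind forecast that the transition state would be central does not hold: the two breaking bonds have made 68% of their change in bond order at the transition state, on average: by that measure (under 40% early, over 60% late) it is late; where it lies on the way, in per cent of the stretch, is another measure.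

How high is the climb? The calculation gives a 50.7 kcal/mol barrier in electronic energy above the minimum at the reactant end of the path at ωB97M-V/def2-TZVP//B3LYP-D3(BJ)/def2-SVP in the gas phase. Along the path itself the figure is a 42.1 kcal/mol barrier in electronic energy above the minimum at the reactant end of the path at B3LYP-D3(BJ)/def2-SVP in the gas phase. The blind forecast of 39.0 kcal/mol for the barrier in electronic energy above the minimum at the reactant end of the path at B3LYP-D3(BJ)/def2-SVP in the gas phase came out 3.1 kcal/mol too low.

The blind forecast that the path would run in one stage holds: the path runs in one stage.

Look again at C3-N2 and N8-N4 beyond the transition state. Then, on the calculated path, at 97% of the stretch of the path in which the bonds change the electronic energy at B3LYP-D3(BJ)/def2-SVP in the gas phase is 29.6 kcal/mol above the minimum at the reactant end of the path, with C3-N2 at 2.40 Å (bond order 0.09), N8-N4 at 2.54 Å (0.08).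

The point at 97% of that stretch is not the path's end: its energy stands 8.6 kcal/mol above the minimum at the product end of the path. The step carries a 21.0 kcal/mol reaction energy in electronic energy between the minima at the two ends of the path at B3LYP-D3(BJ)/def2-SVP in the gas phase. In electronic energy at this level, the step runs further uphill than the forecaster's guess of a small driving force implied.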